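I have this cyclobutanone with a pyridine ring on it: how do two kinds of calculation differ on its barrier, and what do I allow for on the next step like it?

Let us start with the groups on the reacting atoms, which can be read straight off the step as drawn: `O=[C:9]1[CH2:1][C@@H:5](c2ccccn2)[CH2:7]1>>O=[C:9]=[CH2:1].c1ccc([CH:5]=[CH2:7])nc1`. The step drawn here, read from left to right, is a [2+2] cycloreversion of a cyclobutanone to a ketene and an alkene.

Take the reactant atom by atom. Its four-membered ring holds one carbonyl carbon, C9, which carries the oxygen through a double bond. On either side of C9 stand two methylene carbons, C1 and C7, and each of them carries two hydrogens. Across the ring from C9 stands C5, which is bonded to both C1 and C7. C5 is the one substituted ring carbon besides C9: it carries one hydrogen and a pyridine ring, attached through the pyridine carbon next to the ring nitrogen. That nitrogen is therefore two bonds away from C5. The pyridine atoms carry no labels, and the pyridine ring is drawn unchanged on both sides of the arrow.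

Now for the bonds. Two ring bonds break, C1-C5 and C7-C9, and these two share no atom. The remaining ring bonds, C1-C9 and C5-C7, stay in place, and each of them rises to a double bond. The single ring becomes two separate molecules. In the ketene, `[CH2:1]=[C:9]=O`, C9 now bears the oxygen and a double bond to C1, a methylene end. In the alkene, `[CH2:7]=[CH:5]c1ccccn1`, the new double bond joins C5, which bears the hydrogen and the pyridine ring, to C7, a methylene end.

On geometries from B3LYP-D3(BJ)/def2-SVP throughout: electronic energies in the gas phase, with barriers from the reactant at its lowest located minimum. The barrier of this step: 44.8 kcal/mol at B3LYP/def2-SVP; 43.8 kcal/mol at B3LYP-D3(BJ)/def2-SVP; the move, -1.0 kcal/mol. That move has a median of -0.7 kcal/mol in its class (41 steps computed alike) and runs from -1.3 kcal/mol to -0.3 kcal/mol in eight of ten: this step lies inside that span. In eight of ten or more of these steps the class's median, added to the barrier at B3LYP/def2-SVP, gave the barrier at B3LYP-D3(BJ)/def2-SVP to within 0.6 kcal/mol: on a next step of the class computed alike allow for that much. On this step itself 44.8 kcal/mol with the median added gives 44.1 kcal/mol, 0.3 kcal/mol from the 43.8 kcal/mol at B3LYP-D3(BJ)/def2-SVP: within that allowance.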